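At what point of its path between its two ends does the saddle point of `Clc1ccc([CH:2]=[N+:7]=[N-:8])cc1.NC(=O)[CH:6]=[CH2:4]>>NC(=O)[C@H:6]1[C@H:2](c2ccc(Cl)cc2)[N:7]=[N:8][CH2:4]1` lie, and where does that point stand among the steps of its class?

Two bonds have to be made, C2-C6 and N8-C4, and no bond breaks outright. C2-N7 drops to a single bond, and C6-C4 drops to a single bond. N8-N7 is drawn as a double bond on both sides of the arrow. The partners are the diazo compound `[N-]=[N+]=Cc1ccc(Cl)cc1` and the alkene `C=CC(N)=O`, and the product is `NC(=O)[C@@H]1CN=N[C@H]1c1ccc(Cl)cc1`.

The step drawn here, read from left to right, is a 1,3-dipolar cycloaddition of a diazo compound to an alkene.

In the diazo compound, C2 is the carbon of the diazo unit, N7 its central nitrogen and N8 its end nitrogen. As drawn, N7 carries a formal positive charge and N8 a formal negative charge. C2 bears one hydrogen and a para-chlorophenyl group, whose ring is bonded directly to C2, with the chlorine on the ring atom opposite. The alkene is acrylamide, and C6 and C4 are its two alkene carbons. C6 bears one hydrogen and the primary amide group, attached through the carbonyl carbon. C4 is a methylene end with no other substituent.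

The new bonds join C2 to C6 and N8 to C4. The carbon with the para-chlorophenyl group and the carbon with the amide group thus become neighbours in the product. The ring of the product has five atoms, running C2, N7, N8, C4, C6 and closing back on C2. The formal charges of the diazo unit are gone from the drawn product. There, C2 and C6 each carry four different groups, and the configuration at both is drawn as defined. C4 is a methylene group between N8 and C6. At the saddle point, the reacting atoms C2, N7, N8, C4 and C6 form a ring of five atoms.

At B3LYP-D3(BJ)/def2-SVP in the gas phase: electronic energies, counted from the complex of the two partners; a bond's progress is the share made of its change in Wiberg bond order between the path's two ends. 16.5 kcal/mol up to the saddle point, -21.5 kcal/mol from end to end of the path. The saddle point has C2-C6 at 2.27 Å (bond order 0.31) and N8-C4 at 2.11 Å (bond order 0.39). 36%: so far, on the mean, the two forming bonds have come at the saddle point; over 657 steps of the class, computed alike, the median is 34%, and the middle eight tenths run from 27% to 39%: this step lies inside that span. Up to a reaction energy of -23.3 kcal/mol, their median, these steps make up the more downhill half, with saddle points at a median of 32%; the other half at 37%: in this class the bonds have come less far at the saddle points of the more downhill steps; this step is of the less downhill half. Three classes, computed alike and ordered by their median reaction energies, each with that median and, behind it, the median of how far the bonds have come at its saddle points: a 1,3-dipolar cycloaddition of a nitrile sulfide to an alkene, 410 steps: -33.6 kcal/mol, 27%; this step's class, 657 steps: -23.3 kcal/mol, 34%; an electrocyclic ring opening of a cyclobutene, 210 steps: -9.5 kcal/mol, 45%. Eight of ten or more of the steps of this step's class keep within 7 points of its median; allow for as much on a next step of the class; less far the more downhill that next step is. With the geometries unchanged, a better level, ωB97M-V/def2-TZVP, gives this step a reaction energy of -30.1 kcal/mol. At ωB97M-V/def2-TZVP the median reaction energy for this step's class would be about -31 kcal/mol in place of -23.3 kcal/mol. At ωB97M-V/def2-TZVP the median reaction energy for the 1,3-dipolar cycloaddition of a nitrile sulfide to an alkene would be about -44 kcal/mol in place of -33.6 kcal/mol.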